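I start with the drawing: `C[c:1]1[n:2][n:7][cH:8][n:3][n:11]1.CO/[CH:9]=[CH:4]/C=O>>CO[C@H:9]1[C@@:1]2(C)[N:2]=[N:7][C@H:8]([N:3]=[N:11]2)[C@@H:4]1C=O`. C1 carries the methyl group, and its ring neighbours are N2 and N11. C8 carries a hydrogen, and its ring neighbours are N7 and N3. C1 and C8 stand opposite each other in the six-membered ring. In the alkene, C9 carries the methoxy group and C4 carries the aldehyde group. C9 and C4 are the two ends of the double bond.

As drawn, from left to right, this step is a Diels-Alder reaction of an azine with an alkene.

Two bonds form: C1-C9 and C8-C4. C9-C4 drops to a single bond. N2-N7 and N11-N3 are drawn as double bonds in the product.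

Now I fix the geometry. The calculation optimises the saddle point and the minima on both sides at B3LYP-D3(BJ)/def2-SVP. At the saddle point the carbonyl group on C4 is s-trans. Every other level I take up is a single point on those structures.

Two questions stay open. How high is the barrier at each level? What is the reaction energy at each level?

Barriers are counted from the separated molecules; unless something else is named they are given in electronic energy, in the gas phase, at B3LYP-D3(BJ)/def2-SVP. I begin with the geometry's own level. There the step has a 15.8 kcal/mol barrier in electronic energy above the separated molecules at B3LYP-D3(BJ)/def2-SVP in the gas phase. Beside it stands a -8.8 kcal/mol reaction energy in electronic energy between the separate, relaxed molecules of the two sides at B3LYP-D3(BJ)/def2-SVP in the gas phase.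

Now I change the basis set alone and keep the functional. This single point gives a 20.6 kcal/mol barrier in electronic energy above the separated molecules at B3LYP-D3(BJ)/def2-TZVP//B3LYP-D3(BJ)/def2-SVP in the gas phase. I write down a -2.7 kcal/mol reaction energy in electronic energy between the separate, relaxed molecules of the two sides at B3LYP-D3(BJ)/def2-TZVP//B3LYP-D3(BJ)/def2-SVP in the gas phase next to it. In electronic energy in the gas phase, the change from B3LYP-D3(BJ)/def2-SVP to B3LYP-D3(BJ)/def2-TZVP//B3LYP-D3(BJ)/def2-SVP raises the barrier, counted from the separated molecules, by 4.8 kcal/mol.

I move on to B3LYP/6-31G(d). The step now has a 26.0 kcal/mol barrier in electronic energy above the separated molecules at B3LYP/6-31G(d)//B3LYP-D3(BJ)/def2-SVP in the gas phase. The two sides stand at a 0.1 kcal/mol reaction energy in electronic energy between the separate, relaxed molecules of the two sides at B3LYP/6-31G(d)//B3LYP-D3(BJ)/def2-SVP in the gas phase. In electronic energy in the gas phase, the change from B3LYP-D3(BJ)/def2-SVP to B3LYP/6-31G(d)//B3LYP-D3(BJ)/def2-SVP raises the barrier, counted from the separated molecules, by 10.2 kcal/mol.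

Next I switch the functional and go back to the basis set of the geometry. That single point yields an 18.3 kcal/mol barrier in electronic energy above the separated molecules at ωB97X-D/def2-SVP//B3LYP-D3(BJ)/def2-SVP in the gas phase. I pair it with a -14.1 kcal/mol reaction energy in electronic energy between the separate, relaxed molecules of the two sides at ωB97X-D/def2-SVP//B3LYP-D3(BJ)/def2-SVP in the gas phase. In electronic energy in the gas phase, the change from B3LYP-D3(BJ)/def2-SVP to ωB97X-D/def2-SVP//B3LYP-D3(BJ)/def2-SVP raises the barrier, counted from the separated molecules, by 2.5 kcal/mol.

I keep this functional and change the basis set once more. The step then has a 22.8 kcal/mol barrier in electronic energy above the separated molecules at ωB97X-D/def2-TZVP//B3LYP-D3(BJ)/def2-SVP in the gas phase. Its companion is a -8.8 kcal/mol reaction energy in electronic energy between the separate, relaxed molecules of the two sides at ωB97X-D/def2-TZVP//B3LYP-D3(BJ)/def2-SVP in the gas phase. In electronic energy in the gas phase, the change from B3LYP-D3(BJ)/def2-SVP to ωB97X-D/def2-TZVP//B3LYP-D3(BJ)/def2-SVP raises the barrier, counted from the separated molecules, by 7.0 kcal/mol.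

One level remains, and I take it now. The single point there gives a 20.4 kcal/mol barrier in electronic energy above the separated molecules at ωB97M-V/def2-TZVP//B3LYP-D3(BJ)/def2-SVP in the gas phase. I set down a -13.6 kcal/mol reaction energy in electronic energy between the separate, relaxed molecules of the two sides at ωB97M-V/def2-TZVP//B3LYP-D3(BJ)/def2-SVP in the gas phase beside it. In electronic energy in the gas phase, the change from B3LYP-D3(BJ)/def2-SVP to ωB97M-V/def2-TZVP//B3LYP-D3(BJ)/def2-SVP raises the barrier, counted from the separated molecules, by 4.6 kcal/mol.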